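In the labelled reaction `CC(=O)O[C:2]1=[CH:3][CH:9]=[CH:8][S:4][C:7]1(C)C>>CC(=O)O[C:2](/[CH:3]=[CH:9]\[CH:8]=[S:4])=[C:7](C)C`, two methyl groups sit on C7, the saturated ring carbon bonded to sulfur S4, and an acetoxy group sits through its oxygen on C2, the ring neighbour of C7. The other ring bond of S4 goes to C8, which carries one hydrogen, as do C9 and C3. The ring as drawn has six atoms, S4, C8, C9, C3, C2 and C7, and two carbon-carbon double bonds, C2-C3 and C9-C8. On the right of the arrow the ring is gone: S4-C7 breaks, and no bond forms. C2-C3 drops to a single bond, and C9-C8 drops to a single bond. C7-C2 rises to a double bond, C3-C9 rises to a double bond, and S4-C8 rises to a double bond. Thus C7, with both its methyl groups, ends in a carbon-carbon double bond to the carbon that holds the acetoxy group, and sulfur ends as the terminal atom of the chain, doubly bonded to C8. As drawn, from left to right, this step is a six-electron ring opening of a 2H-thiopyran, in which the bond from sulfur to the saturated ring carbon breaks, to an open-chain thiocarbonyl compound with a cis middle double bond.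

The saddle point and the minima on both sides were optimised at B3LYP-D3(BJ)/def2-SVP, the geometry's own level; each of the other levels in this account is a single point on those geometries. Three things stay open. How high is the barrier of this step at each level? How far does each other level stand from the geometry's own level? What reaction energy belongs to each level? Unless something else is named, an energy here is an electronic energy at B3LYP-D3(BJ)/def2-SVP in the gas phase and a barrier is counted from the reactant at its lowest located minimum.

The shifts come ahead of the barriers themselves, taken level by level from the geometry's own level. To begin, in electronic energy in the gas phase, the change from B3LYP-D3(BJ)/def2-SVP to M06-2X/6-31G(d)//B3LYP-D3(BJ)/def2-SVP raises the barrier, counted from the reactant at its lowest located minimum, by 6.2 kcal/mol. Next in the series, in electronic energy in the gas phase, the change from B3LYP-D3(BJ)/def2-SVP to M06-2X/def2-TZVP//B3LYP-D3(BJ)/def2-SVP raises the barrier, counted from the reactant at its lowest located minimum, by 6.8 kcal/mol. Turning to another name, in electronic energy in the gas phase, the change from B3LYP-D3(BJ)/def2-SVP to PBE0-D3(BJ)/def2-TZVP//B3LYP-D3(BJ)/def2-SVP raises the barrier, counted from the reactant at its lowest located minimum, by 5.0 kcal/mol. Finally, in electronic energy in the gas phase, the change from B3LYP-D3(BJ)/def2-SVP to ωB97X-D/def2-SVP//B3LYP-D3(BJ)/def2-SVP raises the barrier, counted from the reactant at its lowest located minimum, by 6.1 kcal/mol.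

The barriers themselves come in the same order of levels. In the calculation, on the geometries optimised at B3LYP-D3(BJ)/def2-SVP, the saddle point's and those of the minima on both sides, the barrier in electronic energy above the reactant at its lowest located minimum in the gas phase comes to 23.5 kcal/mol at B3LYP-D3(BJ)/def2-SVP, 29.7 kcal/mol at M06-2X/6-31G(d), 30.3 kcal/mol at M06-2X/def2-TZVP, 28.5 kcal/mol at PBE0-D3(BJ)/def2-TZVP and 29.6 kcal/mol at ωB97X-D/def2-SVP.

Now the reaction energies, from the ring compound to the open chain, again level by level. The geometry's own level comes with a 13.2 kcal/mol reaction energy at B3LYP-D3(BJ)/def2-SVP in the gas phase, in electronic energy, between the reactant and the product, each at its lowest located minimum. Beside it stand a 17.2 kcal/mol reaction energy at M06-2X/6-31G(d)//B3LYP-D3(BJ)/def2-SVP in the gas phase, in electronic energy, between the reactant and the product, each at its lowest located minimum and a 17.9 kcal/mol reaction energy at M06-2X/def2-TZVP//B3LYP-D3(BJ)/def2-SVP in the gas phase, in electronic energy, between the reactant and the product, each at its lowest located minimum. The series ends with a 17.9 kcal/mol reaction energy at PBE0-D3(BJ)/def2-TZVP//B3LYP-D3(BJ)/def2-SVP in the gas phase, in electronic energy, between the reactant and the product, each at its lowest located minimum and a 17.4 kcal/mol reaction energy at ωB97X-D/def2-SVP//B3LYP-D3(BJ)/def2-SVP in the gas phase, in electronic energy, between the reactant and the product, each at its lowest located minimum.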